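The thought on seeing `CO[C:9](=O)[CH-:4]S(C)(=O)=O.CO[C:5](=O)[CH:3]=[CH2:6]>>CO[C:9](=O)[C@H:4](S(C)(=O)=O)[CH2:6]/[CH:3]=[C:5](/[O-])OC` goes at once to the charged carbon: C4 bears an ester group and a methylsulfonyl group, and C6 is the methylene end of the double bond to C3. The one bond drawn as new is C4-C6. On the right, C6-C3 drops to a single bond, C3-C5 is drawn double, and C5 bears a charged oxygen beside its methoxy group.

As drawn, from left to right, this step is a conjugate addition to an unsaturated carbonyl compound.

Partner A is `CO[C:9](=O)[CH-:4]S(C)(=O)=O`, which bears C4 and C9, and partner B is `[CH2:6]=[CH:3][C:5](=O)OC`, which bears C3, C5 and C6.

How hard should the step be? The forecaster reasoned that the charge on C4 would be spread over the ester group and the sulfone oxygens. It expected a moderately reactive anion. The step should still have a real barrier, the forecaster argued, with charge pulled out of both groups onto the incoming molecule. The forecaster judged that electronic reorganization would dominate that barrier. The entropy of bringing two molecules together was thought to add to it. The forecaster concluded with one figure for the barrier in free energy.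

What should the transition state look like? The forecaster expected a long C4-C6 bond there and guessed one distance for it. The forecaster concluded that the transition state would be central.

How long is the new bond? The finished bond comes first, with C4-C6 measuring 1.56 Å at the product end of the path. Turning to the saddle point, the calculation finds C4-C6 measuring 2.07 Å at the transition state. The forecast of 2.20 Å for C4-C6 was 0.13 Å too long, which counts as a hit.

How far have the bonds come at that point? By bond order is meant the Wiberg bond order in the IAO basis, by charge the IAO charge, at B3LYP-D3(BJ)/ma-def2-SVP (with p functions on hydrogen). The new bond shows a C4-C6 bond order of 0.48 at the transition state, and C4-C6 stands at 49% of its change in bond order. Around it stand a C6-C3 bond order of 1.41, a C3-C5 bond order of 1.25 and a C9-C4 bond order of 1.12. Along the path the bonds change in one stage. The blind forecast that the transition state would be central holds: this is a central transition state.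

Which pair of frontier orbitals stands closer? Partner A offers the HOMO of partner A at -5.7 eV at B3LYP-D3(BJ)/ma-def2-SVP (with p functions on hydrogen), and partner B offers the LUMO of partner B at -1.8 eV at B3LYP-D3(BJ)/ma-def2-SVP (with p functions on hydrogen). The gap from the HOMO of partner B to the LUMO of partner A at B3LYP-D3(BJ)/ma-def2-SVP (with p functions on hydrogen), 8.4 eV, is larger than the gap from the HOMO of partner A to the LUMO of partner B at B3LYP-D3(BJ)/ma-def2-SVP (with p functions on hydrogen), 3.9 eV. The charge at the saddle point runs along that pairing: partner A has given up 0.46 e of charge at the transition state, and partner B has taken up 0.46 e of charge at the transition state.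

What does the climb cost? Barriers are counted from the separated molecules; unless something else is named they are given in free energy (harmonic, 1 atm), in a conductor-like polarizable continuum model of dimethyl sulfoxide, at M06-2X/def2-TZVP//B3LYP-D3(BJ)/ma-def2-SVP (with p functions on hydrogen); the geometries were optimised in that medium too. The two molecules must bend into shape to begin with, and the electronic distortion energy of partner A at B3LYP-D3(BJ)/ma-def2-SVP (with p functions on hydrogen) in a conductor-like polarizable continuum model of dimethyl sulfoxide, 4.4 kcal/mol, is smaller than that of partner B, 11.0 kcal/mol. Against this stands an electronic interaction energy of -11.6 kcal/mol between the two distorted partners at the transition state at B3LYP-D3(BJ)/ma-def2-SVP (with p functions on hydrogen) in a conductor-like polarizable continuum model of dimethyl sulfoxide.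

Where does the path end? The calculation has a reaction energy of 10.2 kcal/mol in free energy (harmonic, 1 atm) between the separate, relaxed molecules of the two sides at M06-2X/def2-TZVP//B3LYP-D3(BJ)/ma-def2-SVP (with p functions on hydrogen) in a conductor-like polarizable continuum model of dimethyl sulfoxide.

How high is the barrier, then? The electronic picture opens with a barrier of 3.9 kcal/mol in electronic energy above the separated molecules at B3LYP-D3(BJ)/ma-def2-SVP (with p functions on hydrogen) in a conductor-like polarizable continuum model of dimethyl sulfoxide. Next comes a barrier of 22.8 kcal/mol in free energy (harmonic, 1 atm) above the separated molecules at M06-2X/def2-TZVP//B3LYP-D3(BJ)/ma-def2-SVP (with p functions on hydrogen) in a conductor-like polarizable continuum model of dimethyl sulfoxide. The blind forecast of 17.0 kcal/mol for the barrier in free energy (harmonic, 1 atm) above the separated molecules at M06-2X/def2-TZVP//B3LYP-D3(BJ)/ma-def2-SVP (with p functions on hydrogen) in a conductor-like polarizable continuum model of dimethyl sulfoxide was 5.8 kcal/mol too low.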